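`O=[C:5]=[CH:3]Cl.O=[C:1]=[CH:6]Cl`

The bonds C3-C1 and C5-C6 have to be made in `O=[C:5]=[CH:3]Cl.O=[C:1]=[CH:6]Cl>>O=[C:5]1[C@@H:3](Cl)[C:1](=O)[C@@H:6]1Cl`.

The step drawn here, read from left to right, is a [2+2] cycloaddition of two ketenes to a cyclobutane-1,3-dione.

What stands on each side? The left side holds two molecules of chloroketene, one with the carbons C5 and C3, the other with the carbons C1 and C6. The right side holds one molecule, `O=C1[C@H](Cl)C(=O)[C@H]1Cl`, a dichlorocyclobutanedione. Its ring has four carbon atoms.

Which bonds are new, and which are gone? C3-C1 is a new bond, from the chlorine-bearing carbon of one ketene to the carbonyl carbon of the other. C5-C6 is a new bond, from the carbonyl carbon of the first ketene to the chlorine-bearing carbon of the second. C3-C5 drops to a single bond, and C6-C1 drops to a single bond.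

What sits at the reacting atoms? C3 and C6 each carry one chlorine and one hydrogen, and both are drawn as stereocentres. C5 and C1 each carry one doubly bonded oxygen.

Each reaction energy is taken between the separate, relaxed molecules of the two sides; the geometries come from B3LYP-D3(BJ)/def2-SVP and stay the same at both levels; all energies are electronic energies in the gas phase.

This step's reaction energy is -27.8 kcal/mol at B3LYP/def2-SVP and -33.0 kcal/mol at B3LYP-D3(BJ)/def2-SVP; that is a shift of -5.2 kcal/mol.

For this class (52 counted steps), the median shift is -7.3 kcal/mol and eight of ten fall between -7.9 kcal/mol and -5.2 kcal/mol; among those counted, this step lies at the upper end of that span.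

With a further step of this class in hand, take 7.3 kcal/mol off its reaction energy at B3LYP/def2-SVP to estimate the one at B3LYP-D3(BJ)/def2-SVP, with a margin of 2.1 kcal/mol, as far as that span reaches from the median; such a margin covers the move from one level to the other and says nothing of the error left at the second.

On this step: -27.8 kcal/mol less 7.3 kcal/mol gives -35.1 kcal/mol; the calculation at B3LYP-D3(BJ)/def2-SVP has -33.0 kcal/mol; the difference, 2.1 kcal/mol, is inside the margin.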